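Let us put the two dienes on the board, `CS/[CH:2]=[CH:6]/[CH:8]=[CH2:1]` and `C/[CH:2]=[CH:6]/[CH:8]=[CH2:1]`, each facing the same lactone, `O=C1OC[CH:7]=[CH:9]1`. They differ in one group, on C2: a methylthio group in one, a methyl group in the other. C1, at the opposite end of the diene, is a bare methylene end. In the lactone, C9 stands next to the carbonyl carbon, and C7 next to the ring methylene that leads to the ring oxygen. Two bonds form, C1-C7 and C2-C9. The group we vary sits directly on an atom that gains a bond. In the same step C7-C9 drops to a single bond, C8-C6 rises to a double bond, and C1-C8 and C6-C2 drop to single bonds. In both members the reacting atoms form a ring of six atoms, in an endo transition state.

What should this one change do? The forecaster reasoned that the carbonyl group would pull density out of the ring double bond and leave C7 the most electrophilic site. It expected a methyl group to donate only weakly. The forecaster reasoned that a methylthio group would donate far more strongly through the sulfur lone pair. A donor on C2 should concentrate the diene's amplitude on C1. The forecaster judged the pairing of C1 with C7 electronically matched. The forecaster expected the methylthio diene to have the lower barrier, and it guessed a size for the gap as well.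

Unless something else is named, an energy here is an electronic energy at ωB97M-V/def2-TZVP on geometries from B3LYP-D3(BJ)/def2-SVP in the gas phase, and a barrier is counted from the separated molecules. The blind forecast that the methylthio member would have the lower barrier holds: the barrier in electronic energy above the separated molecules at ωB97M-V/def2-TZVP//B3LYP-D3(BJ)/def2-SVP in the gas phase for the methylthio member, 16.4 kcal/mol, is lower than that for the methyl member, 19.1 kcal/mol. On the size of the gap, the blind forecast of 2.5 kcal/mol for the gap by which the methylthio member would lie below the other, both barriers taken in electronic energy above the separated molecules at ωB97M-V/def2-TZVP//B3LYP-D3(BJ)/def2-SVP in the gas phase, came out 0.2 kcal/mol too small, which counts as a hit. Read from one member to the other, the barrier in electronic energy above the separated molecules at ωB97M-V/def2-TZVP//B3LYP-D3(BJ)/def2-SVP in the gas phase of the methylthio member lies 2.7 kcal/mol below that of the methyl member.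

Now we take each transition state in turn. By bond order is meant the Wiberg bond order in the IAO basis, at B3LYP-D3(BJ)/def2-SVP. We begin at the carbon that carries the group, with C2-C9. The share of its change in bond order that C2-C9 has made at the transition state of the methylthio member, 21%, is smaller than that at the transition state of the methyl member, 27%. We cross to the other new bond, C1-C7, and to the mean of the two. The two members are about the same in the mean share of their change in bond order that the two forming bonds have made and the share of its change in bond order that C1-C7 has made, all at the transition state.

Within each member, we set the two new bonds against each other. At the transition state of the methyl member, C1-C7 is further along than C2-C9, and at the transition state of the methylthio member, C1-C7 is further along than C2-C9. How evenly do the two bonds change? The synchronicity at the transition state of the methyl member, 0.73, is larger than that at the transition state of the methylthio member, 0.59. As for the place on the path, the transition state is early in both members.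

We go on to the product end of the step. There, the reaction energy in electronic energy between the separate, relaxed molecules of the two sides at ωB97M-V/def2-TZVP//B3LYP-D3(BJ)/def2-SVP in the gas phase for the methyl member, -39.8 kcal/mol, and that for the methylthio member, -40.2 kcal/mol, are about the same. Last comes the pair of barriers on the level of the geometries, where the barrier in electronic energy above the separated molecules at B3LYP-D3(BJ)/def2-SVP in the gas phase for the methyl member, 11.6 kcal/mol, is higher than that for the methylthio member, 8.1 kcal/mol.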